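Exam question: trace the step `C/[N+:6]([CH2-:4])=[CH:8]\c1ccccc1.FC[C:2]#[CH:5]>>C[N:6]1[CH2:4][C:2](CF)=[CH:5][C@@H:8]1c1ccccc1` along its path from the reactant end to the product end, and say where its transition state lies and how its new bonds change.

Answer: two bonds form, C8-C5 and C4-C2, and none breaks as drawn. In `[CH2-:4]/[N+:6](C)=[CH:8]/c1ccccc1` the nitrogen N6 carries a methyl group, a double bond to C8 and a single bond to C4; N6 bears the positive formal charge and C4, a methylene end, bears the negative one. C8 holds the phenyl ring and one hydrogen. In `[CH:5]#[C:2]CF` the triple bond C5-C2 links the terminal carbon C5, with its hydrogen, to C2, which carries the fluoromethyl group. In the product `C[N:6]1[CH2:4][C:2](CF)=[CH:5][C@@H:8]1c1ccccc1` the atoms N6, C4, C2, C5 and C8 make up a five-membered ring, with the methyl group still on N6 and the phenyl ring still on C8. C8-N6 drops to a single bond there, and C5-C2 is drawn as a double bond. Both formal charges are gone. As drawn, from left to right, this step is a 1,3-dipolar cycloaddition of an azomethine ylide to an alkyne.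

The structures leave open where the transition state lies, how high it stands and how the two new bonds share their change. Here the level is B3LYP-D3(BJ)/def2-SVP in the gas phase, energies are told in electronic energy and a barrier is measured from the complex of the two partners, save where something else is named. Bond orders are Wiberg bond orders in the IAO basis.

Where does the transition state lie? The transition state lies at 23% of the stretch of the path in which the bonds change. How high does it stand? The climb comes out as a 2.0 kcal/mol barrier above the complex of the two partners, in electronic energy at B3LYP-D3(BJ)/def2-SVP in the gas phase. Beside it stands a 2.1 kcal/mol barrier above the complex of the two partners, in electronic energy at ωB97M-V/def2-TZVP//B3LYP-D3(BJ)/def2-SVP in the gas phase.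

Which of the two forming bonds has come further at the transition state? C8-C5 and C4-C2 are about equally far along at the transition state. And how far have the two come there in bond order? At the transition state the two forming bonds stand, on average, at 16% of their change in bond order; under 40% counts as early and over 60% as late, so it is early; the per cent of the stretch measures something else, the place on the way.

The atoms to watch on the way are C8 and C5 on one side, C4 and C2 on the other. Once 24% of the stretch of the path in which the bonds change lies behind, the electronic energy at B3LYP-D3(BJ)/def2-SVP in the gas phase has come to 1.9 kcal/mol above the complex of the two partners; C8-C5 measures 2.44 Å (bond order 0.21), C4-C2 measures 2.51 Å (0.19).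

Do C8-C5 and C4-C2 change together or one after the other? Along the path C8-C5 and C4-C2 change together. At what place on the path does each reach the midpoint of its change? C8-C5 has made half of its change by 48% of the stretch of the path in which the bonds change, and C4-C2 has made half of its change by 50% of that stretch.

Next, the same pairs once more: C8 and C5, C4 and C2. Once 96% of the stretch of the path in which the bonds change lies behind, the electronic energy at B3LYP-D3(BJ)/def2-SVP in the gas phase has come to 55.8 kcal/mol below the complex of the two partners; C8-C5 measures 1.61 Å (bond order 0.95), C4-C2 measures 1.57 Å (0.95).

From the point at 96% of that stretch the energy has 21.6 kcal/mol yet to fall to the minimum at the product end of the path. The step as a whole comes with a reaction energy that comes to -77.4 kcal/mol between the minima at the two ends of the path, in electronic energy at B3LYP-D3(BJ)/def2-SVP in the gas phase.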